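How much of this step can be read from the structures alone, and how high is its barrier?

Begin with what the forecaster could see, and what it could not. It had the drawn structures, the list of bonds that change, the level and the medium. It had no length, no bond order and no energy from the calculation. The reaction as drawn is `FC(F)[C:8]1=[CH:2][C:4](=[O:9])[C:3](=[O:6])[O:1]1>>FC(F)[C:8]([CH:2]=[C:4]=[O:9])=[O:1].[C-:3]#[O+:6]`.

The step drawn here, read from left to right, is a loss of carbon monoxide from a furan-2,3-dione to an alpha-oxoketene.

Read the drawing atom by atom. The ring has five members: O1, C3, C4, C2 and C8. C8 bears the difluoromethyl group, C4 carries O9, and C3 carries O6. O1-C3 and C3-C4 break, and C3 leaves with O6 as carbon monoxide. In the open chain, O1-C8 rises to a double bond, C2-C8 drops to a single bond, and C4-C2 rises to a double bond; in the carbon monoxide, C3-O6 rises to a triple bond.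

From there the forecaster built its picture. The forecaster reasoned that C3-C4 joined two carbonyl carbons and would be a weak link because their dipoles should repel. It expected C3-C4 to be the more stretched of the two bonds at the transition state. It expected O1-C3 to be elongated but still substantially intact. The forecaster reasoned that one bond would be largely gone while the other would stand short of its midpoint. It concluded that the transition state would be central. The forecaster reasoned that the difluoromethyl group on C8 would raise the barrier slightly. It thought the weak C3-C4 link would count for more.

Now take the calculation, starting with the geometry. The transition state has a single imaginary frequency of 310i cm-1. Of the stretching of the two breaking bonds in the imaginary mode, C3-C4 makes up 66%.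

Look at the carbon-carbon bond in the ring. The calculation starts from C3-C4 at 1.56 Å at the reactant end of the path, and then comes C3-C4 at 2.01 Å at the transition state. The forecast of 2.05 Å for C3-C4 is 0.04 Å longer than the calculated value and counts as a hit.

On the oxygen side of C3, the path starts from O1-C3 at 1.40 Å at the reactant end of the path. The optimised structure at the other point has O1-C3 at 2.07 Å at the transition state. The forecast of 1.60 Å for O1-C3 is 0.47 Å shorter than the calculated value. The guess that C3-C4 would be the more stretched of the two bonds does not hold.

Lengths alone leave open how much of each bond has gone, so turn to the electrons; by bond order is meant the Wiberg bond order in the IAO basis, by charge the IAO charge, at B3LYP-D3(BJ)/def2-SVP. The two breaking bonds stand at O1-C3 with a bond order of 0.24 at the transition state and C3-C4 with a bond order of 0.41. The carbon monoxide unit shows C3-O6 with a bond order of 2.40. The chain has O1-C8 with a bond order of 1.58, C4-C2 with a bond order of 1.40 and O9-C4 with a bond order of 1.95. O1-C3 has made 75% of its change in bond order, and C3-C4 has made 53% of its change in bond order. On average the two breaking bonds stand at 64% of their change in bond order.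

As for the position of the transition state along the path, the blind forecast that the transition state would be central does not hold: the transition state is late. Along the path C3-C4 lags behind O1-C3, and along the path the bonds change in one stage. The two breaking bonds show a synchronicity of 0.82 at the transition state.

That leaves the energy. Barriers are counted from the minimum at the reactant end of the path; unless something else is named they are given in electronic energy, in the gas phase, at PBE0-D3(BJ)/def2-SVP//B3LYP-D3(BJ)/def2-SVP. The overall step comes with a 21.9 kcal/mol reaction energy in electronic energy between the minima at the two ends of the path at PBE0-D3(BJ)/def2-SVP//B3LYP-D3(BJ)/def2-SVP in the gas phase. In the calculation the climb to the transition state comes out as a barrier of 30.0 kcal/mol in electronic energy above the minimum at the reactant end of the path at PBE0-D3(BJ)/def2-SVP//B3LYP-D3(BJ)/def2-SVP in the gas phase. The blind forecast of 30.0 kcal/mol for the barrier in electronic energy above the minimum at the reactant end of the path at PBE0-D3(BJ)/def2-SVP//B3LYP-D3(BJ)/def2-SVP in the gas phase is exactly the calculated value and counts as a hit. With the geometries unchanged, a better level, ωB97M-V/def2-TZVP, gives this step a barrier of 24.6 kcal/mol and a reaction energy of +7.8 kcal/mol.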